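Which groups sit on the reacting atoms of `C/[N:6]=[C:3](C)\[C:4](N)=[CH:8]/N>>C[N:6]1[C:3](C)=[C:4](N)[C@@H:8]1N`? N6 carries a methyl group, C3 a methyl group, C4 an amino group, and C8 an amino group and a hydrogen.

In this step, as in every member of its class, a carbon-nitrogen bond forms, a carbon-carbon single bond becomes a double bond, a carbon-carbon double bond becomes a single bond and a carbon-nitrogen double bond becomes a single bond; the members are steps that start from one molecule, all from a public data set and recomputed here. The sorting looks at the changing bonds and at which of them share an atom, at nothing beyond in the molecule; the members hold up to 9 non-hydrogen atoms.

What is the reactant? It is a single open-chain molecule. Its reacting atoms run in the order N6, C3, C4, C8, with a double bond between N6 and C3, a single bond between C3 and C4, and a double bond between C4 and C8. N6 is an imine nitrogen, and N6 and C8 stand at the two ends of this chain.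

Which bonds change? C8-N6 forms and joins the two ends of the chain. C4-C8 drops to a single bond. C4-C3 rises to a double bond. C3-N6 drops to a single bond.

What is new in the product? `C[C:3]1=[C:4](N)[C@H:8](N)[N:6]1C` has a four-membered ring, in which N6 now bears three single bonds and C8 is a stereocentre carrying a hydrogen, an amino group, N6 and C4. The methyl-bearing C3 and the amino-bearing C4 are the two carbons of the ring double bond.

Measured from the minimum at the reactant end of the path, the two barriers share one level, B3LYP-D3(BJ)/def2-SVP in the gas phase, which also gave geometries and harmonic frequencies; in this class one molecule passes through the saddle point. The energy that vibrations keep at absolute zero, the zero-point energy, differs between starting point and saddle point: that difference is added to the electronic barrier. This step's barrier: 53.9 kcal/mol in electronic energy, 52.4 kcal/mol with zero-point energy; the correction is -1.5 kcal/mol. Counted over 212 of the class's steps, the correction has a median of -1.3 kcal/mol; the middle four fifths reach from -2.0 kcal/mol to -0.8 kcal/mol; the step told here lies inside that range. A margin of 0.7 kcal/mol around the electronic barrier less 1.3 kcal/mol took in at least four in five of these steps: keep it for a further step. On this step the rule predicts 52.6 kcal/mol, the calculation finds 52.4 kcal/mol, 0.2 kcal/mol away, inside the margin.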